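Start with the groups that sit next to the metal in this step. `[RhH2+:3]<-1<-2(<-[CH2:7]=[CH:4]1C[NH:6][C@@H](C)Cn1c3c(cccc3)nc1S)(<-[P:5](CC[P:8]2(c1ccccc1)c1ccccc1)(c1ccccc1)c1ccccc1)<-[OH:1]C>>[RhH+:3]<-1(<-[P:8](CC[P:5]1(c1ccccc1)c1ccccc1)(c1ccccc1)c1ccccc1)(<-[OH:1]C)[C@@H:4](C[NH:6][C@H](Cn1c2ccccc2nc1S)C)[CH3:7]` The ligands on Rh3 at the start include bis(diphenylphosphino)ethane and methanol. Rh3 also holds a hydride, a second hydrogen H3, and the alkene C4-C7 side-on, through both its carbons. The alkene ends a side chain: from C4 a methylene leads to the secondary amine N6, then to a carbon bearing a methyl group, then through another methylene to a ring nitrogen of a benzimidazole with a thiol on it. The methanol sits on Rh3 through its oxygen, and its hydroxyl hydrogen is called H1 here. The complex carries a single positive charge overall, and the counterion was left out. A neural network potential named OrbMol v2 yielded both geometries and energies. One arrangement of the ligands was computed. What happens here is a hydride shift from a cationic rhodium dihydride to the end carbon of a bound alkene. C7-H3 forms while Rh3-H3 and Rh3-C7 turn into an agostic contact. H3 is the atom to watch, with C7 and Rh3 around it. In the end drawing C4 sits on Rh3 as an alkyl carbon and C7 is a methyl group. The phosphorus atoms P5 and P8 and the methanol stay on Rh3 in both drawings, and the benzimidazole stays out at the far end of the chain.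

The drawing leaves some matters open. Does the alkene face H3 before anything moves? What holds H3 and C7 once they are joined? Does the amine N6 reach the methanol hydrogen H1 along the way?

At the start the alkene is already lined up with the bond from Rh3 to H3. At the end H3 and C7 are held by Rh3 in an agostic contact that is not drawn. At the transition state the distance H1···N6 measures 1.7 Å; it is 1.8 Å in the first minimum and 1.7 Å in the second minimum.

Now the shape along the path, starting with the bonds that go. Rh3-H3 is 1.58 Å in the first minimum, 1.62 Å in the transition structure and 1.84 Å in the second minimum. Rh3-C7 is 2.28 Å in the first minimum, 2.23 Å at the saddle point and 2.32 Å in the second minimum. C7-H3 is 1.19 Å in the second minimum. The saddle-point length of C7-H3 is left out, as the method fixes it less well. The alkene and the other metal contacts follow. C4-C7 measures 1.42 Å at the transition state, against 1.37 Å in the first minimum and 1.50 Å in the second minimum. Rh3-C4 is 2.16 Å at the saddle and 2.07 Å in the second minimum. At the transition state Rh3-P8 comes to 2.33 Å; it is 2.36 Å in the first minimum and 2.23 Å in the second minimum. Rh3-P5 comes to 2.30 Å at the saddle, against 2.25 Å in the first minimum and 2.35 Å in the second minimum.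

Last come the energies. OrbMol v2 aims to copy ωB97M-V/def2-TZVPD, and a small network taught at this level on like steps corrected its electronic energies. Zero-point energy is not part of the electronic energies, while a hydrogen moves in this step. Gas-phase electronic energy is meant, counted from the starting form. The step climbs over a 4.4 kcal/mol barrier. A single initial conformer underlies the barrier. End minus start comes to -0.4 kcal/mol, and the two count as level.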